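We want the bonds that have to be made and broken, so we write the step out in full: `FC(F)(F)[C:1]#[N+:7][S-:6].FC(F)(F)Oc1cccc([CH:2]=[O:9])c1>>FC(F)(F)Oc1cccc([C@@H:2]2[S:6][N:7]=[C:1](C(F)(F)F)[O:9]2)c1`. Two bonds form, C1-O9 and S6-C2. O9-C2 drops to a single bond. C1-N7 stands triple on the left of the arrow and double in the product. On the left, S6 carries the formal negative charge and N7 the formal positive charge, and C1 bears the trifluoromethyl group. C2 is the aldehyde carbon, held on a benzene ring that also bears the trifluoromethoxy group. The product as drawn holds a five-membered ring with sulfur, nitrogen and oxygen in it.

As drawn, from left to right, this step is a 1,3-dipolar cycloaddition of a nitrile sulfide to a carbonyl group.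

Two things are open on our board. How high is the saddle point between these two ends? And when we say "the barrier", which of its several numbers do we mean?

We need a convention before we quote anything. Barriers are counted from the complex of the two partners; unless something else is named they are given in electronic energy, in the gas phase, at ωB97M-V/def2-TZVP//B3LYP-D3(BJ)/def2-SVP. For this saddle point the calculation gives a 10.8 kcal/mol barrier in electronic energy above the complex of the two partners at ωB97M-V/def2-TZVP//B3LYP-D3(BJ)/def2-SVP in the gas phase.

Now we walk from the bare electronic energy through the other kinds, one at a time. Zero-point energy is the vibrational energy that a molecule keeps even in its lowest vibrational state. With that term included, we write a 10.9 kcal/mol barrier in electronic energy with zero-point energy above the complex of the two partners at ωB97M-V/def2-TZVP//B3LYP-D3(BJ)/def2-SVP in the gas phase. Next on the board comes a 10.0 kcal/mol barrier in enthalpy above the complex of the two partners at ωB97M-V/def2-TZVP//B3LYP-D3(BJ)/def2-SVP in the gas phase. For free energy we have a 12.7 kcal/mol barrier in free energy (harmonic, 1 atm) above the complex of the two partners at ωB97M-V/def2-TZVP//B3LYP-D3(BJ)/def2-SVP in the gas phase. We switch the treatment of the low modes and arrive at a 12.0 kcal/mol barrier in free energy (low modes after Grimme, 1 atm) above the complex of the two partners at ωB97M-V/def2-TZVP//B3LYP-D3(BJ)/def2-SVP in the gas phase. The standard state is the final item in this sequence, and with it moved we read a 12.7 kcal/mol barrier in free energy (harmonic, 1 M) above the complex of the two partners at ωB97M-V/def2-TZVP//B3LYP-D3(BJ)/def2-SVP in the gas phase and a 12.0 kcal/mol barrier in free energy (low modes after Grimme, 1 M) above the complex of the two partners at ωB97M-V/def2-TZVP//B3LYP-D3(BJ)/def2-SVP in the gas phase.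

Now we hold the geometries still and vary only the method behind the energy. With the saddle point and the minima on both sides kept as optimised at B3LYP-D3(BJ)/def2-SVP, the barrier in electronic energy above the complex of the two partners in the gas phase comes to 9.8 kcal/mol at B3LYP-D3(BJ)/def2-SVP, 9.6 kcal/mol at B3LYP-D3(BJ)/6-31G(d), 12.4 kcal/mol at M06-2X/6-311+G(d,p), 7.9 kcal/mol at PBE0-D3(BJ)/def2-TZVP and 10.8 kcal/mol at ωB97M-V/def2-TZVP. We take the shifts one at a time, each against the method of the geometry. Set against B3LYP-D3(BJ)/def2-SVP, B3LYP-D3(BJ)/6-31G(d)//B3LYP-D3(BJ)/def2-SVP moves the barrier, counted from the complex of the two partners, by 0.2 kcal/mol, which counts as about the same, both in electronic energy in the gas phase. Next on the board, set against B3LYP-D3(BJ)/def2-SVP, M06-2X/6-311+G(d,p)//B3LYP-D3(BJ)/def2-SVP raises the barrier, counted from the complex of the two partners, by 2.6 kcal/mol, both in electronic energy in the gas phase. And then, set against B3LYP-D3(BJ)/def2-SVP, PBE0-D3(BJ)/def2-TZVP//B3LYP-D3(BJ)/def2-SVP lowers the barrier, counted from the complex of the two partners, by 1.9 kcal/mol, both in electronic energy in the gas phase.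

Where does the step lead? The path ends with a reaction energy of -25.0 kcal/mol in electronic energy between the minima at the two ends of the path at B3LYP-D3(BJ)/def2-SVP in the gas phase. It also carries a reaction energy of -36.9 kcal/mol in electronic energy between the minima at the two ends of the path at ωB97M-V/def2-TZVP//B3LYP-D3(BJ)/def2-SVP in the gas phase.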